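As drawn, the step is `C[C:2](=[CH2:6])[CH2:8][S@:1](C)=[N:9]C(=O)c1ccc(F)cc1>>C[C:2]([CH2:6][N:9](C(=O)c1ccc(F)cc1)[S:1]C)=[CH2:8]`. S1 carries a methyl group and the allylic carbon C8, and it is double-bonded to N9, which bears a benzoyl group with fluorine on its ring. C2 carries a methyl group and stands between C8 and the terminal methylene carbon C6. As drawn, from left to right, this step is a [2,3] rearrangement of an allyl sulfilimine to an N-allyl sulfenamide. The bond C6-N9 forms and C8-S1 breaks; C2-C8 rises to a double bond, and C6-C2 and S1-N9 each drop to a single bond.

From these structures, one would expect the nitrogen lone pair to attack C6 as C8-S1 lengthens. The methyl group on C2 should stabilize the charge shift at C2 in the transition state. The acyl group on N9 was expected to withdraw electron density and so to dampen the nucleophilicity of that nitrogen slightly. The forecaster reasoned that this dampening would raise the barrier. For the overall energy, trading the weak carbon-sulfur bond and the charge separation at sulfur for a strong carbon-nitrogen bond should make the step clearly downhill. The forecaster expected delocalization in the reactant to moderate that drive, and it expected a mild loss of conjugation between nitrogen and the acyl group to moderate it too.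

How high is the barrier, and from which zero is it counted? Energies are given in electronic energy at ωB97M-V/def2-TZVP//B3LYP-D3(BJ)/def2-SVP in the gas phase and a barrier is counted from the reactant at its lowest located minimum, unless something else is named. The calculation finds a 25.7 kcal/mol barrier at ωB97M-V/def2-TZVP//B3LYP-D3(BJ)/def2-SVP in the gas phase, in electronic energy, above the reactant at its lowest located minimum. The blind forecast of 22.0 kcal/mol for the barrier in electronic energy above the reactant at its lowest located minimum at ωB97M-V/def2-TZVP//B3LYP-D3(BJ)/def2-SVP in the gas phase turned out 3.7 kcal/mol too low.

The count can also open at the end of the path itself, which yields a 24.3 kcal/mol barrier at ωB97M-V/def2-TZVP//B3LYP-D3(BJ)/def2-SVP in the gas phase, in electronic energy, above the minimum at the reactant end of the path.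

Other levels can be applied to the same geometries. One set of structures, the saddle point and the minima on both sides as optimised at B3LYP-D3(BJ)/def2-SVP, gives a barrier in electronic energy above the reactant at its lowest located minimum in the gas phase of 13.5 kcal/mol at B3LYP-D3(BJ)/def2-SVP, 13.7 kcal/mol at B3LYP-D3(BJ)/6-31G(d), 22.1 kcal/mol at ωB97X-D/6-311+G(d,p), 20.5 kcal/mol at ωB97X-D/def2-SVP and 25.7 kcal/mol at ωB97M-V/def2-TZVP. Each change of level can then be read against the level of the geometries. In electronic energy in the gas phase, the change from B3LYP-D3(BJ)/def2-SVP to B3LYP-D3(BJ)/6-31G(d)//B3LYP-D3(BJ)/def2-SVP moves the barrier, counted from the reactant at its lowest located minimum, by 0.2 kcal/mol: the two values count as about the same. A second change of level concerns the same saddle point: in electronic energy in the gas phase, the change from B3LYP-D3(BJ)/def2-SVP to ωB97X-D/def2-SVP//B3LYP-D3(BJ)/def2-SVP raises the barrier, counted from the reactant at its lowest located minimum, by 7.0 kcal/mol. A third completes the set: in electronic energy in the gas phase, the change from B3LYP-D3(BJ)/def2-SVP to ωB97X-D/6-311+G(d,p)//B3LYP-D3(BJ)/def2-SVP raises the barrier, counted from the reactant at its lowest located minimum, by 8.6 kcal/mol.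

Continuum media come last. At B3LYP-D3(BJ)/def2-SVP, in electronic energy, a conductor-like polarizable continuum model of toluene in place of the gas phase raises the barrier, counted from the reactant at its lowest located minimum, by 1.3 kcal/mol. A second model of the same medium comes next: at B3LYP-D3(BJ)/def2-SVP, in electronic energy, the SMD (solvation model based on density) continuum model of toluene in place of the gas phase moves the barrier, counted from the reactant at its lowest located minimum, by 0.8 kcal/mol: the two values count as about the same. The other medium then enters: at B3LYP-D3(BJ)/def2-SVP, in electronic energy, a conductor-like polarizable continuum model of acetonitrile in place of the gas phase raises the barrier, counted from the reactant at its lowest located minimum, by 2.2 kcal/mol. Its second model closes the comparison: at B3LYP-D3(BJ)/def2-SVP, in electronic energy, the SMD (solvation model based on density) continuum model of acetonitrile in place of the gas phase raises the barrier, counted from the reactant at its lowest located minimum, by 1.8 kcal/mol.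

What remains is where the step leads. The step has a -14.6 kcal/mol reaction energy at ωB97M-V/def2-TZVP//B3LYP-D3(BJ)/def2-SVP in the gas phase, in electronic energy, between the reactant and the product, each at its lowest located minimum. The blind forecast of -18.0 kcal/mol for the reaction energy in electronic energy between the reactant and the product, each at its lowest located minimum at ωB97M-V/def2-TZVP//B3LYP-D3(BJ)/def2-SVP in the gas phase turned out 3.4 kcal/mol too low. The path has a -13.5 kcal/mol reaction energy at ωB97M-V/def2-TZVP//B3LYP-D3(BJ)/def2-SVP in the gas phase, in electronic energy, between the minima at the two ends of the path. The geometry level gives a -20.3 kcal/mol reaction energy at B3LYP-D3(BJ)/def2-SVP in the gas phase, in electronic energy, between the minima at the two ends of the path.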